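Note to self on this pair, starting from the drawings. The 3-(trifluoromethyl)phenyl member is `FC(F)(F)c1cccc([C:5]#[N+:7][O-:8])c1.N#C[C:4]#[C:9]C#N>>N#C[c:4]1[c:5](-c2cccc(C(F)(F)F)c2)[n:7][o:8][c:9]1C#N`, and the 4-methoxyphenyl member is `COc1ccc([C:5]#[N+:7][O-:8])cc1.N#C[C:4]#[C:9]C#N>>COc1ccc(-[c:5]2[n:7][o:8][c:9](C#N)[c:4]2C#N)cc1`. The partner `N#C[C:4]#[C:9]C#N` is identical in both: C4 and C9 are joined by a triple bond, and each carries a cyano group. The other partner has the chain C5, N7, O8, with C5-N7 drawn as a triple bond, a formal plus charge on N7 and a formal minus charge on O8. Two bonds form, C5-C4 and O8-C9, and C4, C5, N7, O8 and C9 end up in one ring of five atoms.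

The one thing changed is the group on C5. C5 gains a bond. The varied aryl group therefore sits directly on a reacting atom, while the trifluoromethyl or methoxy group stands out on the phenyl ring, away from the reacting atoms.

Open questions for later me: what does this swap do to the barrier? What happens at C5-C4, the new bond on the carbon bearing the aryl group? And at O8-C9, at the other end of the chain? Where does the step end?

Barrier now. Unless something else is named, barriers are counted from the separated molecules and given in electronic energy, in the gas phase, at ωB97M-V/def2-TZVP//B3LYP-D3(BJ)/def2-SVP. With the aryl group as the only variable, from the 4-methoxyphenyl member to the 3-(trifluoromethyl)phenyl member the barrier in electronic energy above the separated molecules at ωB97M-V/def2-TZVP//B3LYP-D3(BJ)/def2-SVP in the gas phase goes up by 2.1 kcal/mol, from 8.5 kcal/mol to 10.6 kcal/mol.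

On to the two saddle points. By bond order is meant the Wiberg bond order in the IAO basis, by charge the IAO charge, at B3LYP-D3(BJ)/def2-SVP. C5-C4 is the bond to look at, then O8-C9, in each member. How far have these two come, what charge sits on C4, C5, O8 and C9, and how evenly do the bonds change? In the calculation, the two members are about the same in the mean share of their change in bond order that the two forming bonds have made, the charge on C5, the charge on O8, the charge on C4, the charge on C9 and the synchronicity, all at the transition state. Within the methoxy-bearing molecule, O8-C9 and C5-C4 are about equally far along at the transition state of the 4-methoxyphenyl member. And where does the saddle point sit on the path? Here the transition state is early in both members.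

Now the far side of the step, with the new ring closed. For the two products, the reaction energy in electronic energy between the separate, relaxed molecules of the two sides at ωB97M-V/def2-TZVP//B3LYP-D3(BJ)/def2-SVP in the gas phase for the 4-methoxyphenyl member, -83.0 kcal/mol, and that for the 3-(trifluoromethyl)phenyl member, -82.4 kcal/mol, are about the same.

One last line for these notes, to set beside that opening comparison of barriers: the barrier in electronic energy above the separated molecules at B3LYP-D3(BJ)/def2-SVP in the gas phase for the 3-(trifluoromethyl)phenyl member, 8.5 kcal/mol, is higher than that for the 4-methoxyphenyl member, 6.3 kcal/mol.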